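The bonds to be made and broken stand in the drawing `COc1cccc([C:3]#[N+:2][CH-:4][C:6](C)=[CH2:5])c1>>COc1cccc([C:3]2=[N:2][CH:4]=[C:6](C)[CH2:5]2)c1`: C3-C5 has to be made, and none has to be broken outright. The step drawn here, read from left to right, is a 1,5-electrocyclisation of a C-vinyl nitrile ylide. The reactant is an open chain of five heavy atoms, running from C3 through N2, C4 and C6 to C5. C3 is the carbon of the C3-N2 triple bond and carries an aryl ring with a methoxy group meta to it. N2 bears the formal positive charge, and C4, which carries one hydrogen, bears the formal negative charge. C6 carries a methyl group and is joined by a double bond to C5, a methylene end. The new C3-C5 bond joins the two ends of this chain. C3-N2 drops to a double bond, C6-C5 drops to a single bond, and C4-C6 rises to a double bond. The new ring has five members, carries no formal charges, and holds C5 as a methylene group between C3 and C6. The geometries come from B3LYP-D3(BJ)/def2-SVP; the barriers, electronic energies in the gas phase, count from the reactant at its lowest located minimum. This step's barrier is 13.5 kcal/mol at B3LYP/def2-SVP and 12.2 kcal/mol at B3LYP-D3(BJ)/def2-SVP: it moves by -1.3 kcal/mol. Eight of ten of the 73 steps of its class computed alike show a move between -1.5 kcal/mol and -0.2 kcal/mol, with a median of -0.8 kcal/mol: this step lies inside that span. For a next step of this class computed alike, add the class's median to its barrier at B3LYP/def2-SVP and allow 0.7 kcal/mol either way for the barrier at B3LYP-D3(BJ)/def2-SVP: it held in eight of ten or more of these steps. If nothing is added, this step's barrier at B3LYP/def2-SVP is 1.3 kcal/mol off the one at B3LYP-D3(BJ)/def2-SVP; the sum with the median, 12.7 kcal/mol, is 0.5 kcal/mol off, within the allowance. This step belongs to the 73 steps counted.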